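Here is the step we take today: `c1ccc([C:9]2=[N:4][C@@H:1](c3ncco3)[CH2:6]2)cc1>>c1ccc([C:9](/[N:4]=[CH:1]\c2ncco2)=[CH2:6])cc1`. Which bonds have to be made and broken? Nothing new is made between atoms that were apart. C6-C1 breaks. C6-C9 rises to a double bond, N4-C1 rises to a double bond, and C9-N4 drops to a single bond. Those four bonds are the whole list. The step drawn here, read from left to right, is a four-electron ring opening of a 1-azetine.

Now read the left-hand structure with me. What do you see? A four-membered ring with three carbons and one nitrogen. Walk around it by label: C9 is double-bonded to N4, N4 is joined to C1, C1 is joined to C6, and C6 is joined back to C9.

What sits on those atoms? C9 carries a phenyl group, attached directly to the carbon of the ring's double bond. C1 carries one hydrogen and an oxazole ring, joined through the oxazole carbon that lies between that ring's nitrogen and its oxygen. C1 is also a stereocentre as drawn. C6 is a methylene group, with two hydrogens and no substituent. N4 has no hydrogen and no group at all: its two neighbours are C9 and C1.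

And the right-hand structure? The four-membered ring is gone. You now have an open chain of four atoms, running C6, C9, N4, C1 in that order, with double bonds at C6-C9 and N4-C1 and a single bond at C9-N4 between them. Where have the groups ended up? The phenyl group stays on C9, an inner atom of the chain, right beside the methylene end at C6. The oxazole ring stays on C1, at the other end of the chain. C1 keeps its hydrogen and, as a carbon of a double bond, is no longer a stereocentre. The phenyl ring and the oxazole ring keep their own bonds as drawn, on both sides of the arrow.

Energies are electronic, at B3LYP-D3(BJ)/def2-SVP in the gas phase, counted from the minimum at the reactant end of the path; how far a bond has come means the share made of its change in Wiberg bond order between the path's two ends. 33.6 kcal/mol up to the saddle point, -2.2 kcal/mol from end to end of the path. The saddle point in numbers: C6-C1 2.16 Å (bond order 0.52). At the saddle point the breaking bond has come 48% of its way; its class, 284 steps computed alike, has a median of 46%, with eight of ten from 44% to 50%: this step lies inside that span. Of these steps the half with a reaction energy of -6.2 kcal/mol or under has its saddle points at a median of 45%, the other half at 47%: in this class the bonds have come less far at the saddle points of the more downhill steps; this step is of the less downhill half. Three classes, computed alike and ordered by their median reaction energies, each with that median and, behind it, the median of how far the bonds have come at its saddle points: 205 steps of the kind a 1,3-dipolar cycloaddition of a nitrile sulfide to an alkyne: -75.4 kcal/mol, 18%; 90 steps of the kind a [3,3]-sigmatropic rearrangement of an allylic imidate to an amide (the Overman type): -19.1 kcal/mol, 45%; this step's own class, 284 steps: -6.2 kcal/mol, 46%. On the same geometries the more reliable ωB97M-V/def2-TZVP gives this step a barrier of 38.4 kcal/mol and a reaction energy of +3.6 kcal/mol. In electronic energy the step is therefore uphill, not downhill. At ωB97M-V/def2-TZVP the median reaction energy for this step's class would be about -1 kcal/mol in place of -6.2 kcal/mol. At ωB97M-V/def2-TZVP the median reaction energy for the 1,3-dipolar cycloaddition of a nitrile sulfide to an alkyne would be about -83 kcal/mol in place of -75.4 kcal/mol.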